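How high is the barrier of the step `C/[CH:4]=[CH:2]\C[C@H:1](C)[C:5](=O)O>>C[C@@H:4]([C:5](=O)O)[C@@H:2]1C[C@@H:1]1C`, and what does its transition state look like?

The forecaster could see the structures and the bonds that change, but it could see no number of the calculation. In the reactant, C1 carries a methyl group and the carboxyl carbon C5. A methylene joins C1 to the alkene carbon C2, and the other alkene carbon, C4, carries a methyl group. Two bonds form: C1-C2 closes a three-membered ring with the methylene, and C5-C4 is the new bond that moves the carboxyl group onto C4. C1-C5 breaks, and C2-C4 drops to a single bond.

The forecaster reasoned that the step was a concerted reorganisation of an unactivated hydrocarbon skeleton. It reasoned, mistakenly, that no heteroatom lone pair sat in position to stabilise the migrating fragment, when in fact the migrating carbon C5 carries two oxygens with lone pairs. It expected nearly complete cleavage of C1-C5 before the new bonds gained strength. It judged that the barrier should compare with the homolysis of a weak carbon-carbon bond, with incipient bonding as a partial offset. It pictured C5 as about equally shared between its old and new partners. It expected a stretched C1-C5 at the transition state and a slightly longer C5-C4. It concluded that the transition state should be central, since bond breaking and bond making would have come comparably far.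

Now the calculation. Energies are given in electronic energy at ωB97M-V/def2-TZVP//B3LYP-D3(BJ)/def2-SVP in the gas phase, unless something else is named, and a barrier is counted from the minimum at the reactant end of the path. The climb comes out as an 87.8 kcal/mol barrier in electronic energy above the minimum at the reactant end of the path at ωB97M-V/def2-TZVP//B3LYP-D3(BJ)/def2-SVP in the gas phase. The blind forecast of 60.0 kcal/mol for the barrier in electronic energy above the minimum at the reactant end of the path at ωB97M-V/def2-TZVP//B3LYP-D3(BJ)/def2-SVP in the gas phase came out 27.8 kcal/mol too low. The step as a whole comes with a 7.7 kcal/mol reaction energy in electronic energy between the minima at the two ends of the path at ωB97M-V/def2-TZVP//B3LYP-D3(BJ)/def2-SVP in the gas phase.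

The saddle point has a single imaginary frequency of 945i cm-1. C1-C5 makes up 52% of the stretching of the three forming and breaking bonds in the imaginary mode. The bond that breaks runs from C1-C5 at 1.52 Å at the reactant end of the path to C1-C5 at 1.88 Å at the transition state. The forecast of 2.20 Å for C1-C5 came out 0.32 Å too long. On the forming side stand C5-C4 at 1.52 Å at the product end of the path and C5-C4 at 1.66 Å at the transition state. The forecast of 2.25 Å for C5-C4 came out 0.59 Å too long. For the ring closure the saddle point has C1-C2 at 1.97 Å, against C1-C2 at 1.51 Å at the product end of the path.

Next comes the look of the transition state, and here the bond orders are of Wiberg's kind, in the IAO basis and the charges are IAO charges, at B3LYP-D3(BJ)/def2-SVP. The saddle point carries a bond order of 0.27 for C1-C2 at the transition state, a bond order of 0.71 for C5-C4 and a bond order of 0.58 for C1-C5. The alkene bond stands at a bond order of 1.12 for C2-C4. On C2 the calculation has -0.16 e on C2 at the reactant end of the path and 0.09 e on C2 at the transition state. The path has a single stage, and along the path C5-C4 changes before C1-C5. In terms of progress, C5-C4 has made 74% of its change in bond order at the transition state, and C1-C5 has made 39% of its change in bond order. The guess that C1-C5 would be nearly cleaved before the new bonds gained strength does not hold. For the ring closure, C1-C2 has made 27% of its change in bond order. The three forming and breaking bonds have made 47% of their change in bond order on average. The blind forecast that the transition state would be central holds: the saddle point is central.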